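The reactant `C[Si](C)(C)O[CH2:5][C:8][N:2](C)C` carries two heteroatom groups on adjacent carbons. A trimethylsilyloxy group sits on C5, and a dimethylamino group sits on C8 through its nitrogen, N2. C5 is a methylene carbon: its four neighbours are the oxygen of the silyl ether, C8, H5 and a second, unnamed hydrogen. C8 is the carbene carbon, and as drawn it has two neighbours, N2 and C5. The silicon is attached to the oxygen and bears three methyl groups, so it stands one atom away from C5. Two methyl groups stand on N2, which places them one atom away from C8. The product is `C[Si](C)(C)O/[CH:5]=[CH:8]/[N:2](C)C`. In this structure C5 and C8 are joined by a double bond, C5 bears the oxygen and one hydrogen, and C8 bears N2 and the former H5. As drawn, from left to right, this step is a 1,2-shift of hydrogen in a singlet carbene.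

The atom that moves is H5, which passes from C5 to the adjacent C8. One bond forms, H5-C8, and one breaks, H5-C5. The C5-C8 bond rises to a double bond. H5 thus leaves the carbon that bears the oxygen group and arrives at the carbon that bears the amino group. C5 goes from four neighbours to three, and C8 goes from two neighbours to three. The second hydrogen on C5 stays in place, and so does the oxygen with its trimethylsilyl group. N2 stays on C8, and N2-C8 is drawn as a single bond on both sides of the reaction. The two structures are isomers: they contain the same atoms, and neither carries a formal charge. The heavy atoms keep their sequence from the silicon through the oxygen, C5, C8 and N2 to the methyl groups on N2, and the one change of connectivity is the new position of H5.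

At B3LYP-D3(BJ)/def2-SVP in the gas phase: electronic energies, counted from the minimum at the reactant end of the path; a bond's progress is the share made of its change in Wiberg bond order between the path's two ends. 26.0 kcal/mol up to the saddle point, -32.3 kcal/mol from end to end of the path. The saddle point has H5-C8 at 1.30 Å (bond order 0.49) and H5-C5 at 1.38 Å (bond order 0.41). 53%: so far, on the mean, the two forming and breaking bonds have come at the saddle point; over 74 steps of the class, computed alike, the median is 48%, and the middle eight tenths run from 38% to 52%: this step lies at the upper edge of that span, within a point of its end. Halved at the median of their reaction energies, -53.6 kcal/mol, these steps show a median of 44% at the saddle points of the more downhill half and of 51% in the other half: in this class the bonds have come less far at the saddle points of the more downhill steps; this step is of the less downhill half. Its class beside two others computed alike, in the order of their median reaction energies; each gives that median and the median of how far the bonds have come at the saddle points: this step's class, 74 steps: -53.6 kcal/mol, 48%; a 1,3-shift of boron from carbon to oxygen in an alpha-boryl ketone, 32 steps: -14.0 kcal/mol, 52%; a loss of carbon dioxide from a 1,3,4-oxathiazol-2-one to a nitrile sulfide, 144 steps: +8.4 kcal/mol, 62%. Eight of ten or more of the steps of this step's class keep within 10 points of its median; allow for as much on a next step of the class; less far the more downhill that next step is.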